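`C[C:7]1=[CH:5][CH2:10][S:8](=O)(=O)[CH2:2][CH:4]=[CH:1]1`

Two methylene carbons, C2 and C10, flank the sulfonyl sulfur S8, which bears two oxygen atoms. The step as drawn is `C[C:7]1=[CH:5][CH2:10][S:8](=O)(=O)[CH2:2][CH:4]=[CH:1]1>>C/[C:7]([CH:5]=[CH2:10])=[CH:1]/[CH:4]=[CH2:2].O=[S:8]=O`. As drawn, from left to right, this step is a cheletropic loss of sulfur dioxide from a 2,7-dihydrothiepine 1,1-dioxide to a hexa-1,3,5-triene whose middle double bond is cis along the chain. The ring of the reactant has seven members. C10 is joined to C5 and C2 to C4, each of these a vinylic carbon with one hydrogen. C5 is double-bonded to C7, the carbon that carries the methyl group, and C4 is double-bonded to C1, which has one hydrogen and is joined to C7. Two bonds break, C10-S8 and C2-S8, and S8 leaves with its two oxygen atoms as sulfur dioxide, `O=S=O`. C10-C5 rises to a double bond, as do C4-C2 and C7-C1. C5-C7 and C1-C4 drop to single bonds. The new chain is `[CH2:2]=[CH:4]/[CH:1]=[C:7](/C)[CH:5]=[CH2:10]`: C10 and C2 are now its methylene ends, each bearing two hydrogens and no sulfur, and C7 bears the methyl group and a vinyl group. Electronic energies in the gas phase, barriers from the reactant at its lowest located minimum; both levels on geometries from B3LYP-D3(BJ)/def2-SVP. Between B3LYP/def2-SVP and B3LYP-D3(BJ)/def2-SVP this step's barrier moves by +1.5 kcal/mol: from 19.8 kcal/mol to 21.3 kcal/mol. Its class, 109 steps computed alike, has a median of +1.6 kcal/mol for that change, with eight of ten from +0.8 kcal/mol to +1.8 kcal/mol: this step lies inside that span. To estimate the barrier at B3LYP-D3(BJ)/def2-SVP of a next step computed alike, take its barrier at B3LYP/def2-SVP, add the median of the class and keep 0.8 kcal/mol as allowance; eight of ten or more of the counted steps lay inside. With nothing added this step's barriers at B3LYP/def2-SVP and at B3LYP-D3(BJ)/def2-SVP lie 1.5 kcal/mol apart; once the median is added the distance is 0.1 kcal/mol (the sum: 21.4 kcal/mol): within the allowance. This step is itself among the 109 steps counted. This step's barrier is better taken from ωB97M-V/def2-TZVP, which on the same geometries gives 38.4 kcal/mol.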